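What has to happen to the bonds in `c1cc([C@H:2]2[N:3]=[CH:4][CH2:6]2)ccn1>>c1cc(/[CH:2]=[N:3]/[CH:4]=[CH2:6])ccn1`, and how high is the barrier on the way there?

Begin with the bonds that have to be made and broken, and take them one at a time. C6-C2 breaks, and it is the one bond on the list that is lost outright. No bond forms between atoms that were apart in the reactant. Everything else is a change of order in bonds that already exist. C6-C4 rises to a double bond. N3-C2 rises to a double bond. C4-N3 drops to a single bond.

Now read the reactant with those changes in mind. It holds a four-membered ring of C2, N3, C4 and C6, closed by the link between C6 and C2, and its one double bond in that ring joins N3 and C4. C2 carries one hydrogen and a six-membered ring, which is attached para to that ring's own nitrogen, and C2 is the stereocentre as drawn. C4 carries one hydrogen and C6 carries two.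

Cut the link between C6 and C2 and the ring becomes an open chain, running C2, N3, C4, C6. In the product, the six-membered ring stands on C2, a double bond joins C2 to N3, a single bond joins N3 to C4, and a second double bond joins C4 to C6, which is now a methylene end. C2 is no stereocentre in the product.

Count the electron pairs between these four atoms: there are five in the reactant and five in the product, so the pairs are only redistributed. No hydrogen moves: C2, C4 and C6 keep the hydrogens they started with. The six-membered ring on C2 appears unchanged on both sides.

That leaves the height of the saddle point between these two structures.

No structure was relaxed in a solvent: each number there rests on single points at the gas-phase geometries and is set against the gas phase; energies are electronic, at B3LYP-D3(BJ)/def2-SVP, the barrier counted from the minimum at the reactant end of the path; 0.5 kcal/mol or less counts as about the same. The calculation finds a barrier of 27.0 kcal/mol in the gas phase for this ring opening. With the conductor-like model, acetonitrile raises the barrier by 0.7 kcal/mol; toluene raises it by 0.4 kcal/mol: the second counts as about the same as in the gas phase. With SMD, acetonitrile raises the barrier by 1.6 kcal/mol; toluene raises it by 1.2 kcal/mol. The two continuum models part most for acetonitrile: SMD gives a barrier 0.9 kcal/mol higher than the conductor-like model. The charges are IAO charges.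

The labelled atoms are C2, the ring carbon bearing the six-membered ring, N3, the ring nitrogen, C4, the ring carbon with one hydrogen, and C6, the ring methylene carbon; at them C6-C2 breaks, C6-C4 rises to a double bond, N3-C2 rises to a double bond, and C4-N3 drops to a single bond. The labelled atoms bear about as much charge, whatever its sign, at the transition state as at the reactant end of the path. Of every 100 steps computed alike whose labelled atoms bear about as much charge, signs aside, at the transition state, acetonitrile in the conductor-like model lowers the barrier in 51, leaves it about the same in 33 and raises it in 16: this step is one of the 16 with the higher barrier; in SMD acetonitrile raises this step's barrier.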